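Take the bonds to be made and broken by their atom labels, on this reaction: `C[CH2:3][OH:4].C/[N:9]=[CH:1]/c1ccc(F)cc1>>C[CH:3]=[O:4].C[NH:9][CH2:1]c1ccc(F)cc1`. The step drawn here, read from left to right, is an uncatalysed transfer of two hydrogens from an alcohol to an imine. H3-C1 and H4-N9 are the new bonds on the product side, and H3-C3 and O4-H4 are gone from it. H3 passes from C3 to C1, and H4 passes from O4 to N9. On the left stand two molecules. One is ethanol, where C3 carries a methyl group, O4, H3 and one further hydrogen, and O4 carries H4. The other is an imine, with C1 double-bonded to N9. A methyl group sits on N9, while C1 carries one hydrogen and a benzene ring with fluorine in the para position. On the right stand acetaldehyde and an amine. In acetaldehyde, C3-O4 rises to a double bond, and C3 carries a methyl group and one hydrogen. In the amine, C1-N9 drops to a single bond. N9 there carries a methyl group, the former H4 and C1, and C1 carries the fluorinated ring and two hydrogens, one of them the former H3. One set of geometries, optimised at B3LYP-D3(BJ)/def2-SVP, serves both levels; electronic energies in the gas phase are used throughout; each reaction energy is taken between the separate, relaxed molecules of the two sides. From B3LYP-D3(BJ)/def2-SVP to B3LYP-D3(BJ)/def2-TZVP this step's reaction energy goes from -2.2 kcal/mol to -0.7 kcal/mol: a shift of +1.5 kcal/mol. In this class, with 168 steps counted, the shift has a median of +2.1 kcal/mol, eight of ten from +1.2 kcal/mol to +3.2 kcal/mol; this step, one of those counted, lies inside that span. Given a further step of the class, the estimate of the reaction energy at B3LYP-D3(BJ)/def2-TZVP is the value at B3LYP-D3(BJ)/def2-SVP plus 2.1 kcal/mol, allowing 1.1 kcal/mol (how far that span reaches from its median); such a margin covers the move from one level to the other and says nothing of the error left at the second. Worked on this step, -2.2 kcal/mol plus 2.1 kcal/mol makes -0.1 kcal/mol; at B3LYP-D3(BJ)/def2-TZVP the calculation gives -0.7 kcal/mol; the difference, 0.6 kcal/mol, is inside the margin.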